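Which carbon of a triple bond ends up beside which end of a three-nitrogen chain, when one ring can close in two ways?

One molecule is `C[Si](C)(C)C[N:9]=[N+:8]=[N-:2]`. Its chain runs N9, N8, N2: N9 carries the trimethylsilylmethyl group, N8 bears a formal plus charge, and N2, at the open end, bears a formal minus charge. The other molecule is `FC[C:6]#[CH:1]`. Its triple bond joins C6 and C1; C6 carries the fluoromethyl group and C1 carries a hydrogen. N9 and N2 are the two ends of the chain, C6 and C1 are the two ends of the triple bond, and these four atoms can pair in two ways.

One pairing is the substituted carbon at substituted nitrogen path, `C[Si](C)(C)C[N:9]=[N+:8]=[N-:2].FC[C:6]#[CH:1]>>C[Si](C)(C)C[n:9]1[n:8][n:2][cH:1][c:6]1CF`. Here N9-C6 forms and N2-C1 forms. The product, `C[Si](C)(C)C[n:9]1[n:8][n:2][cH:1][c:6]1CF`, has C6 with its fluoromethyl group beside N9, and C1 with its hydrogen beside N2. The other pairing is the substituted carbon at terminal nitrogen path, `C[Si](C)(C)C[N:9]=[N+:8]=[N-:2].FC[C:6]#[CH:1]>>C[Si](C)(C)C[n:9]1[n:8][n:2][c:6](CF)[cH:1]1`. Here N9-C1 forms and N2-C6 forms. Its product, `C[Si](C)(C)C[n:9]1[cH:1][c:6](CF)[n:2][n:8]1`, has C1 with its hydrogen beside N9, and C6 with its fluoromethyl group beside N2. Each product holds a ring of five atoms, built from N9, N8, N2, C6 and C1. Two bonds form on each path, and only the pairing differs.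

What stays open? How do the forming bonds compare at each transition state? What barrier does each path have? And where do the two transition states differ?

Begin with the substituted carbon at substituted nitrogen path. At its transition state the reacting atoms form a ring of five atoms. How do the two forming distances compare there? N2-C1 at the transition state of the substituted carbon at substituted nitrogen path, 2.11 Å, is shorter than N9-C6, 2.22 Å.

Now the pair on the substituted carbon at terminal nitrogen path, whose transition state also has the reacting atoms in a ring of five atoms. N2-C6 at the transition state of the substituted carbon at terminal nitrogen path, 2.25 Å, is longer than N9-C1, 2.15 Å.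

With both transition states in view, the next question is their height. As for the energies, the level is ωB97M-V/def2-TZVP//B3LYP-D3(BJ)/def2-SVP in the gas phase, the energies are given in electronic energy and a barrier is counted from the separated molecules, unless something else is named. What barrier does each path have? From the substituted carbon at terminal nitrogen path to the substituted carbon at substituted nitrogen path the barrier in electronic energy above the separated molecules at ωB97M-V/def2-TZVP//B3LYP-D3(BJ)/def2-SVP in the gas phase goes up by 1.2 kcal/mol, from 16.0 kcal/mol to 17.2 kcal/mol. The substituted carbon at terminal nitrogen path is favoured over the substituted carbon at substituted nitrogen path, of the paths computed.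

The shape of the two saddle points comes next, and with it the progress of the bonds. As a measure of that progress, by bond order is meant the Wiberg bond order in the IAO basis, at B3LYP-D3(BJ)/def2-SVP. Where does the transition state stand between the start and the product on each path? The transition state is early in both paths. Within the substituted carbon at terminal nitrogen path, how do the two forming bonds stand against each other in progress? N9-C1 and N2-C6 are about equally far along at the transition state of the substituted carbon at terminal nitrogen path. Side by side, the two paths are about the same in the mean share of their change in bond order that the two forming bonds have made and the synchronicity, all at the transition state. The difference between the paths remains the pairing of the atoms: N9-C6 with N2-C1 on one side, N9-C1 with N2-C6 on the other.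

Then the product end of each path, the two rings drawn above. Do they stand apart in energy? The reaction energy in electronic energy between the separate, relaxed molecules of the two sides at ωB97M-V/def2-TZVP//B3LYP-D3(BJ)/def2-SVP in the gas phase on the substituted carbon at terminal nitrogen path, -79.7 kcal/mol, and that on the substituted carbon at substituted nitrogen path, -79.4 kcal/mol, are about the same.

One question remains: how do the two barriers look at the level used for the geometries? The barrier in electronic energy above the separated molecules at B3LYP-D3(BJ)/def2-SVP in the gas phase on the substituted carbon at terminal nitrogen path, 10.6 kcal/mol, and that on the substituted carbon at substituted nitrogen path, 11.2 kcal/mol, are about the same.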